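How high is the barrier to turning the amide bond of this bromoacetyl piperazine? The drawing sets the question: `O=C([C@H]1N(C[CH2:6][N:2]([CH2:1]1)[C:3]([CH2:4]Br)=[O:5])c1cc(Cl)c(cc1)Cl)NCc1cccs1` The moving part is C3-N2, which joins the carbonyl carbon of the bromoacetyl group to a nitrogen of the piperazine ring. What happens here is a turn around the bond from carbon to nitrogen of a tertiary amide. The other ring nitrogen carries a dichlorophenyl group, and the ring carbon beside it bears a secondary amide with a thienylmethyl arm. C1 is bonded to that substituted carbon, whereas C6 is bonded to a plain ring methylene. The source of both geometries and energies is a neural network potential named OrbMol v2.

The forecaster began with the bond itself: turning it broke the overlap between the nitrogen lone pair and the carbonyl, and the barrier was taken to be mostly lost resonance. In the gas phase nothing stabilised the polar ground state, which pointed to a moderate height, near the usual value for a tertiary amide of this kind. The bromine on C4 was judged to make the carbonyl more demanding and to favour donation from nitrogen, though it also brought bulk and dipole effects at the twisted geometry. Easy pyramidalisation of the ring nitrogen at the saddle was expected to relieve some strain, and the estimate was set a little below that usual value. At the saddle the lone pair was pictured roughly in the carbonyl plane, with C3-N2 stretched as its partial double-bond character was lost. The end states were seen to differ only in which ring methylene faced O5, with C6 plain and C1 next to the carbon bearing the secondary amide. With O5 facing C1, weak stabilisation from the side-chain amide hydrogen was weighed against some crowding, and the forecaster settled on a near-balance with the end a little lower.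

The scale is gas-phase electronic energy, from the starting form, if nothing else is said. The calculation shows a climb of 17.8 kcal/mol in electronic energy to the saddle point. A single initial conformer underlies the barrier. Thermal corrections give 17.7 kcal/mol as the free energy of activation at 298 K (Grimme's treatment of low modes). On the barrier in electronic energy the forecaster said 16.5 kcal/mol, which is 1.3 kcal/mol too low. The end form faces a barrier of 16.7 kcal/mol in electronic energy for the way back. The second minimum sits 1.1 kcal/mol above the first in electronic energy. In free energy at 298 K, the end minus the start is 1.0 kcal/mol. The guess for end minus start in electronic energy, -0.4 kcal/mol, was 1.5 kcal/mol too low. The side of O5 is held by C6 before the turn and by C1 after the turn.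

The geometry follows the same path. C3-N2 moves from 1.36 Å through 1.44 Å at the saddle to 1.36 Å. For the axis at the transition state the forecast stood at 1.45 Å, 0.01 Å too long. Before the turn the sum of the three bond angles at N2 is 360°, at the saddle point about 335°, after the turn 360°. At the transition state the torsion angle O5-C3-N2-C1 comes to 59°; it is about 175° before the turn and about 0° after the turn. The torsion O5-C3-N2-C6 runs from about 0° through -67° in the transition structure to about 175°. At the transition state both groups on N2 lean toward O5, one on each face of the carbonyl plane. Just one of the two ways over the top was followed. Within the acyl group, the bonds at C3 complete the picture. C3-O5 goes from 1.22 Å before the turn to 1.20 Å at the transition state and to 1.22 Å after the turn. C3-C4 reads 1.51 Å at the saddle point, against 1.52 Å before the turn and 1.52 Å after the turn. The potential aims to copy ωB97M-V/def2-TZVPD.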